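`N#Cc1cccc([N:2]=[N+:9]=[N-:1])c1.O=[N+]([O-])[C:8]1=[CH:3]CCC1`

The forecaster thought of the nitro group on C8 on seeing `N#Cc1cccc([N:2]=[N+:9]=[N-:1])c1.O=[N+]([O-])[C:8]1=[CH:3]CCC1>>N#Cc1cccc([N:2]2[N:9]=[N:1][C@H:3]3CCC[C@@:8]23[N+](=O)[O-])c1`.

As drawn, from left to right, this step is a 1,3-dipolar cycloaddition of an azide to an alkene.

Partner A is `N#Cc1cccc([N:2]=[N+:9]=[N-:1])c1`, which bears N1, N2 and N9, and partner B is `O=[N+]([O-])[C:8]1=[CH:3]CCC1`, which bears C3 and C8.

Start with what the drawing gives a chemist. Partner A is an aryl azide. The chain of three nitrogens is attached to the ring through N2, runs on through N9 and ends at N1. A cyano group sits meta to it on the same ring. Partner B is a five-membered carbon ring with its double bond between C8 and C3. The nitro group stands on C8, C3 carries one hydrogen, and the other three ring carbons are plain methylene groups. Two bonds form, N2-C8 and N1-C3. Those two bonds close a new five-membered ring of N2, N9, N1, C3 and C8, fused to the carbon ring along C8-C3. C8-C3 drops to a single bond, and so does N2-N9. C8 ends up joined to N2, the nitro group and two ring carbons.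

The forecaster reasoned that the nitro group would pull electron density out of the double bond. It reasoned that C3 would become the electrophilic end of the alkene. The forecaster mistook N1 for the nucleophilic end, which in an azide is the substituted nitrogen, here N2. On that mistaken view, it thought that N2 would be the poorer nucleophile since it bears the ring with the cyano group. From that pairing the forecaster expected N1-C3 to be the shorter of the two forming bonds at the transition state. It expected N2-C8 to be the longer one, and it guessed a figure for each.

The barrier came next in its reasoning. The forecaster argued that the cyano group should lower the filled orbital of the azide and make the climb a little harder. It reasoned that the nitro group on the alkene should more than offset that penalty. The forecaster guessed a figure for the climb from the complex of the two partners. It pictured the transition state in the middle of the path.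

Now to the calculation. It locates a saddle point with a single imaginary frequency of 396i cm-1. Along the path the bonds change in one stage.

The ring closure can be read at C3, where the path has an N1-C3 distance of 1.47 Å at the product end of the path and an N1-C3 distance of 2.03 Å at the transition state. The forecast of 2.05 Å for N1-C3 turned out 0.02 Å too long, which counts as a hit.

Over at C8, the path has an N2-C8 distance of 1.44 Å at the product end of the path and an N2-C8 distance of 2.19 Å at the transition state. The forecast of 2.45 Å for N2-C8 turned out 0.26 Å too long.

Distances tell only part of the story, so bond orders come next. By bond order is meant the Wiberg bond order in the IAO basis, by charge the IAO charge, at B3LYP-D3(BJ)/def2-SVP. The two forming bonds stand at N1-C3 with a bond order of 0.41 at the transition state and N2-C8 with a bond order of 0.28. The bonds already present in the partners appear as C8-C3 with a bond order of 1.42, N2-N9 with a bond order of 1.39 and N9-N1 with a bond order of 2.08. Set on a scale from start to finish, N1-C3 has made 42% of its change in bond order, and N2-C8 has made 28% of its change in bond order. The two forming bonds have made 35% of their change in bond order on average. The blind forecast that the transition state would be central does not hold: this is an early transition state.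

The motion across the saddle point can be split up as well. Of the stretching of the two forming bonds in the imaginary mode, N1-C3 makes up 67%.

Then the frontier orbitals. Partner A has the HOMO of partner A at -7.0 eV at B3LYP-D3(BJ)/def2-SVP and the LUMO of partner A at -1.9 eV at B3LYP-D3(BJ)/def2-SVP. Partner B has the HOMO of partner B at -7.7 eV at B3LYP-D3(BJ)/def2-SVP and the LUMO of partner B at -2.4 eV at B3LYP-D3(BJ)/def2-SVP. The gap from the HOMO of partner B to the LUMO of partner A at B3LYP-D3(BJ)/def2-SVP, 5.8 eV, is larger than the gap from the HOMO of partner A to the LUMO of partner B at B3LYP-D3(BJ)/def2-SVP, 4.5 eV. On the flow of charge, partner B has given up 0.03 e of charge at the transition state, and partner A has taken up 0.03 e of charge at the transition state.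

That leaves the energies. Unless something else is named, an energy here is an electronic energy at PBE0-D3(BJ)/def2-TZVP on geometries from B3LYP-D3(BJ)/def2-SVP in the gas phase and a barrier is counted from the complex of the two partners. A chemist would want to know what it costs to bend each partner into shape and what the contact between them pays back. The 22.8 kcal/mol of electronic energy to distort partner A, the 8.2 kcal/mol of electronic energy to distort partner B and the electronic interaction energy of -22.3 kcal/mol between them add up to the barrier of 8.7 kcal/mol in electronic energy above the separated molecules at B3LYP-D3(BJ)/def2-SVP in the gas phase.

Past the saddle point the path runs on to the ring product, with a -24.5 kcal/mol reaction energy at PBE0-D3(BJ)/def2-TZVP//B3LYP-D3(BJ)/def2-SVP in the gas phase, in electronic energy, between the minima at the two ends of the path.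

One energy remains, and the calculation gives a barrier of 20.3 kcal/mol at PBE0-D3(BJ)/def2-TZVP//B3LYP-D3(BJ)/def2-SVP in the gas phase, in electronic energy, above the complex of the two partners. The blind forecast of 19.5 kcal/mol for the barrier in electronic energy above the complex of the two partners at PBE0-D3(BJ)/def2-TZVP//B3LYP-D3(BJ)/def2-SVP in the gas phase turned out 0.8 kcal/mol too low, which counts as a hit.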